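Let's begin with what the forecaster could see, and what it could not. It had the structures, the two bonds that change, the level and the medium, and it had none of the calculated numbers. You get the same view: `c1cc2c([C@@]3(CC[N:3]([C@@H]3N2CC=C(C)C)CCC[CH2:1][Br:2])CC=C(C)C)cc1>>C1CC[CH2:1][N+:3]21[C@H]1[C@@](c3c(cccc3)N1CC=C(C)C)(CC=C(C)C)CC2.[Br-:2]`. What happens here is a displacement of bromide by an amine of the same chain, which closes a ring.

What can you read off the drawing? N3 is a tertiary amine nitrogen, and it bears a butyl chain whose terminal carbon C1 carries Br2. N3-C1 forms and C1-Br2 breaks. The product carries a new five-membered ring. The reactant is neutral, and the products are an ammonium cation and bromide.

So what should the barrier look like from the structures alone? The forecaster reasoned that two neutral ends would become an ion pair. It argued that in the gas phase only the mutual attraction of the growing charges would stabilise them. It thought that closing a ring would avoid bringing two molecules together, but it expected the short tether to hold the nitrogen-carbon-bromine angle away from linear. The substituents on N3 should hinder the approach, and the neighbouring aniline-type nitrogen should slightly reduce its basicity. The forecaster reasoned that the large polarisable framework would help with the charge separation, and it expected the bromide to remain close to the developing ammonium centre. From these factors the forecaster inferred one figure for the barrier. What about the two bonds? The forecaster expected the carbon-bromine bond to be considerably stretched through substantial ionisation in the gas phase. It expected the forming nitrogen-carbon bond to remain longer than a finished ammonium bond.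

Turn now to the calculation. The neural network potential OrbMol v2 produced both energies and geometries. The measure is gas-phase electronic energy, from the reactant-side minimum.

What is the barrier? The computation finds a 25.4 kcal/mol barrier. The blind forecast of 26.0 kcal/mol for the barrier came out 0.6 kcal/mol too high. For the step as a whole, you have a reaction energy of -3.6 kcal/mol, from one end of the path to the other, the products lying together as an ion pair. The path was traced from one starting conformer.

Next, the two bonds themselves. GFN2-xTB supplied the Wiberg bond orders. You find an N3-C1 bond order of 0.35 in the transition structure and a C1-Br2 bond order of 0.52.

And the lengths? On the breaking side, the computed geometries have a C1-Br2 length of 1.96 Å at the path's start and C1-Br2 measuring 2.53 Å at the saddle. The forecast of 2.55 Å for C1-Br2 was 0.02 Å too long. On the forming side, the optimised structures have N3-C1 measuring 1.51 Å at the product end and N3-C1 measuring 2.01 Å at the transition state. The forecast of 2.05 Å for N3-C1 proved 0.04 Å too long. The potential approximates ωB97M-V in def2-TZVPD.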